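A: Take `CC(=O)O[C@:4]1(C)[CH2:1][CH:6]=[N:2]1>>CC(=O)O/[C:4](C)=[N:2]/[CH:6]=[CH2:1]`. One bond breaks, C1-C4, and none forms. Along the path C1-C6 rises to a double bond, N2-C4 rises to a double bond and C6-N2 drops to a single bond. The reactant as drawn holds a ring of four atoms, and the product holds no ring at all.

B: And the second reaction of the pair?

A: It is `CC(=O)c1ccc([C@:4]2(C)[CH2:1][CH:6]=[N:2]2)cc1>>CC(=O)c1ccc(/[C:4](C)=[N:2]/[CH:6]=[CH2:1])cc1`. The reacting atoms are the same four, with the same bond to break.

B: What exactly has been changed, and where does it sit?

A: The group on C4. The acetoxy member has an oxygen attached to C4, and the 4-acetylphenyl member has a carbon of a benzene ring attached there, with the acetyl group para to C4. The methyl group on C4 stays in both members.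

B: C4 is one end of C1-C4, then. The change stands directly on an atom that loses a bond, and nothing stands between them. Two questions follow from that. How high is each barrier? And has C1-C4 reached a different stage at the transition state of one member?

A: Start with the energies. Here what follows is electronic energy at ωB97M-V/def2-TZVP on geometries from B3LYP-D3(BJ)/def2-SVP in the gas phase, with each barrier counted from the reactant at its lowest located minimum, wherever nothing else is named. The calculation has it that going from the acetoxy member to the 4-acetylphenyl member raises the barrier in electronic energy above the reactant at its lowest located minimum at ωB97M-V/def2-TZVP//B3LYP-D3(BJ)/def2-SVP in the gas phase by 2.8 kcal/mol, from 33.3 kcal/mol to 36.1 kcal/mol.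

B: Now the transition state of each member, with the breaking bond as the one to ask about. Here by bond order is meant the Wiberg bond order in the IAO basis, at B3LYP-D3(BJ)/def2-SVP. How far has C1-C4 come in each?

A: Set side by side, the share of its change in bond order that C1-C4 has made at the transition state of the acetoxy member, 50%, and that at the transition state of the 4-acetylphenyl member, 49%, are about the same.

B: And where does each saddle point stand on its path?

A: In the computed paths, the transition state is central in both members.

B: What about the end of the step? What do the two products look like?

A: They are `[CH2:1]=[CH:6]/[N:2]=[C:4](\C)OC(C)=O` and `[CH2:1]=[CH:6]/[N:2]=[C:4](\C)c1ccc(C(C)=O)cc1`, both open chains with a methylene end on C1, and with the group on C4 carried along unchanged.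

B: How do the two reaction energies compare?

A: For the two ring openings, the reaction energy in electronic energy between the reactant and the product, each at its lowest located minimum at ωB97M-V/def2-TZVP//B3LYP-D3(BJ)/def2-SVP in the gas phase for the acetoxy member, -4.7 kcal/mol, and that for the 4-acetylphenyl member, -4.9 kcal/mol, are about the same.

B: One last look at the barriers, this time taken straight from the geometry calculations.

A: From those calculations, the barrier in electronic energy above the reactant at its lowest located minimum at B3LYP-D3(BJ)/def2-SVP in the gas phase for the acetoxy member, 28.8 kcal/mol, is lower than that for the 4-acetylphenyl member, 30.9 kcal/mol.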